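`N#CC[C:1](CC#N)=[S+:5][O-:6].FC(F)(F)[C:8]#[CH:9]>>N#CC[C:1]1(CC#N)[S:5][O:6][C:8](C(F)(F)F)=[CH:9]1`

`COC[C:1](COC)=[S+:5][O-:6].FC(F)(F)[C:8]#[CH:9]>>COC[C:1]1(COC)[S:5][O:6][C:8](C(F)(F)F)=[CH:9]1`

The two reactions shown share their class: either one, taken from left to right as drawn, is a 1,3-dipolar cycloaddition of a sulfine (a thiocarbonyl oxide) to an alkyne.

Both reactions use the same alkyne, with the trifluoromethyl group on C8 and the terminal hydrogen on C9. Both also use the same core in the other partner: C1 doubly bonded to S5, and S5 carrying O6, with a positive formal charge on S5 and a negative one on O6. So each left-hand side holds two separate molecules. On the right-hand side of the cyanomethyl member and of the methoxymethyl member stands one molecule, built around a five-membered ring of C1, S5, O6, C8 and C9. Two new bonds close that ring: C1-C9 forms, and O6-C8 forms. C1-S5 drops to a single bond. C9-C8, a triple bond on the left-hand side, is a double bond in the ring. No bond between the labelled atoms is lost outright, and the formal charges on S5 and O6 are gone from the product.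

The one change between the members is the group on C1. The cyanomethyl member carries two cyanomethyl groups there, the methoxymethyl member two methoxymethyl groups. On the left-hand side, each group is bonded through its methylene carbon to C1, an atom whose bonds change. On the right-hand side, both groups stand on that same atom, now a ring carbon joined to S5 and C9. In each group, the cyano or methoxy part lies one bond beyond the methylene carbon, outside the ring.

A difference of 1.0 kcal/mol or less is too close to call; above that, the lower reaction energy is the more negative or less positive one; the structures of reactants and products were optimised once, in the gas phase, and both media use them; right-hand side less left-hand side, taken between the separate, relaxed molecules of the two sides: that is either member's reaction energy; the four reaction energies are electronic energies, computed at B3LYP-D3(BJ)/def2-SVP.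

The cyanomethyl member has a reaction energy of -67.9 kcal/mol in the gas phase, the methoxymethyl member one of -70.1 kcal/mol: a difference of 2.2 kcal/mol, and the methoxymethyl member lies lower.

In a conductor-like polarizable continuum model of toluene the reaction energy of the cyanomethyl member is -65.5 kcal/mol and that of the methoxymethyl member -67.3 kcal/mol: a difference of 1.8 kcal/mol, and the methoxymethyl member lies lower.

The difference, the methoxymethyl member's reaction energy less the cyanomethyl member's, is itself a reaction energy: that of a formal exchange, the methoxymethyl member's reaction run forwards and the cyanomethyl member's run backwards.

As the medium changes, the cyanomethyl member's reaction energy shifts by +2.4 kcal/mol, the methoxymethyl member's by +2.8 kcal/mol; that takes the difference from -2.2 kcal/mol to -1.8 kcal/mol: a change of 0.4 kcal/mol.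

In this class, where 566 pairs of 461 reactions are counted, the median sizes are 2.5 kcal/mol for the shift of a reaction energy and 0.3 kcal/mol for the change of a difference; in eight pairs out of ten the change stays at 0.5 kcal/mol or less; a lower member is named in the gas phase in 435 pairs; in the conductor-like model of toluene that member stays lower in 422, gives way in none, and the call is too close in 13; that count includes this pair.

Looking ahead to the next pair of this class, the difference in the gas phase is kept as the estimate in the conductor-like model of toluene, with 0.5 kcal/mol either way covering eight cases out of ten; the ranking is kept in 422 of 435 ranked pairs; the 0.3 kcal/mol of a difference compares with 2.5 kcal/mol for a reaction energy on its own: at least double; the counts compare one setting with the other and give no verdict on the continuum model.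

Held against that rule, this pair's difference changes by 0.4 kcal/mol, within the rule's 0.5 kcal/mol; in the gas phase as in the conductor-like model of toluene, the lower reaction energy belongs to the methoxymethyl member.

How often such an estimate holds was counted on some computed cases of the class; for further cases it may hold less often.

The def2-SVP basis is too small for the bonds of oxidised sulfur. With the geometries unchanged, a better level, ωB97M-V/def2-TZVP, gives gas-phase reaction energies of -57.0 kcal/mol for the cyanomethyl member and -59.0 kcal/mol for the methoxymethyl member.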